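`CC(C)(c1cccc(Cl)c1)[C:6]#[CH:4].C[S:2][OH:8]>>CC(C)(c1cccc(Cl)c1)/[CH:6]=[CH:4]/[S@:2](C)=[O:8]`

`CC(C)(F)[C:6]#[CH:4].C[S:2][OH:8]>>CC(C)(F)/[CH:6]=[CH:4]/[S@:2](C)=[O:8]`

Each of the two reactions drawn here, read from left to right, is a syn addition of a sulfenic acid to an alkyne over five centres, giving the vinyl sulfoxide.

One group separates the two alkynes: the 3-chlorophenyl member carries a 3-chlorophenyl ring at the place where the fluoro member carries a fluorine atom. Each alkyne is a terminal one: C4 bears a hydrogen and is triply bonded to C6, and C6 is attached to a saturated carbon that holds two methyl groups and the changed group. That saturated carbon has no label, and none of its bonds forms or breaks. The changed group stands on this carbon, next to the reacting atom C6. Fluorine is bonded to it directly; the 3-chlorophenyl ring is bonded to it through a ring carbon, with the chlorine meta to that link. The partner in both reactions is a sulfenic acid: S2 bears a methyl group and O8, and O8 bears H8. In both reactions two bonds form, C6-H8 and C4-S2, and one breaks, O8-H8. C6-C4 drops to a double bond. The sulfur-oxygen bond stays and is drawn as a double bond in the product. Each product is a vinyl sulfoxide in which S2 holds the methyl group, O8 and C4, and C6 holds the former H8 and the saturated carbon. H8 and S2 stand on one side of the new alkene, with the saturated carbon across from S2.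

Gaps of 1.0 kcal/mol or less are left uncalled; the level and the medium stay the same throughout: B3LYP-D3(BJ)/def2-SVP, in the gas phase; a barrier means, for both members, the height above the separated molecules; one set of geometries, from B3LYP-D3(BJ)/def2-SVP, serves both kinds of energy, and the harmonic frequencies come from there too; the free energies are for 298.15 K, each molecule taken as an ideal gas at 1 atm; the free energy, unlike the electronic energy, counts that two separate molecules give up free motion to reach one saddle point.

For the 3-chlorophenyl member the barrier in electronic energy is 8.5 kcal/mol, for the fluoro member it is 6.2 kcal/mol; the gap is 2.3 kcal/mol, and the lower barrier is the fluoro member's.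

In free energy the barrier is 19.4 kcal/mol for the 3-chlorophenyl member and 17.4 kcal/mol for the fluoro member; the gap is 2.0 kcal/mol, and the lower barrier is the fluoro member's.

With the change of the kind of energy the 3-chlorophenyl member's barrier moves by +10.9 kcal/mol and the fluoro member's by +11.2 kcal/mol; the gap between the two, counted as the fluoro member's barrier less the 3-chlorophenyl member's, changes from -2.3 kcal/mol to -2.0 kcal/mol, by 0.3 kcal/mol.

With 212 pairs of 169 reactions of this class counted, the median size of a barrier's move is 10.8 kcal/mol, that of a gap's move 0.3 kcal/mol; 0.7 kcal/mol or less is the move of eight gaps in ten; among the 99 pairs with a called gap in electronic energy the order is the same in free energy for 86, the other way round for none and too close to call for 13; the count takes in this pair too.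

Should a further pair of this class come up, what the gap is in electronic energy serves as the estimate in free energy, and eight of ten stay within 0.7 kcal/mol of that; the barriers themselves move at least twice as far: 10.8 kcal/mol in the median against 0.3 kcal/mol; these numbers leave aside how near the harmonic treatment comes to the truth.

Here the gap moves by 0.3 kcal/mol, which is within the allowance of 0.7 kcal/mol; the fluoro member has the lower barrier in electronic energy and in free energy alike: the order holds.

How often such an estimate holds was counted on some computed cases of the class; for further cases it may hold less often.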